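`Cl[C:5]1=[CH:2][CH2:6][N:3]=[N:1][C@@H:8]1c1ccccc1>>Cl/[C:5]([CH:2]=[CH2:6])=[CH:8]\c1ccccc1.[N:3]#[N:1]`

`CC[C:5]1=[CH:2][CH2:6][N:3]=[N:1][C@H:8]1c1ccccc1>>CC/[C:5]([CH:2]=[CH2:6])=[CH:8]\c1ccccc1.[N:3]#[N:1]`

Taken from left to right as drawn, the one reaction is a retro-Diels-Alder loss of dinitrogen from a 3,6-dihydropyridazine to a diene and so is the other.

The single change between the two structures is the group on C5: a chlorine atom in the chloro member, an ethyl group in the ethyl member. The left-hand side of each reaction holds one molecule, a six-membered ring running through C5, C2, C6, N3, N1 and C8, with one double bond between C5 and C2 and another between N3 and N1. The right-hand side holds two molecules: dinitrogen, built from N3 and N1, and an open-chain diene with the carbon chain C6, C2, C5, C8. The same bonds change in both members. C6-N3 and C8-N1 break, and the ring is gone. N1-N3 rises to a triple bond. C6-C2 rises to a double bond, and so does C5-C8, while C2-C5 drops to a single bond. On the left-hand side, the changed group sits on C5, an atom of the two carbon-carbon bonds C2-C5 and C5-C8, and next to C8, which loses its bond to N1. On the right-hand side, the group is on C5 again, an inner carbon of the diene, joined to C8 by a double bond and to C2 by a single bond.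

For both members the reaction energy is taken between the separate, relaxed molecules of the two sides, right-hand side less left-hand side; the level B3LYP-D3(BJ)/def2-SVP and electronic energy are common to the four reaction energies; in the solvent model no structure is relaxed again: reactants and products stand as optimised in the gas phase; a difference of 1.0 kcal/mol or less is too close to call; above that, the lower reaction energy is the more negative or less positive one.

Taken in the gas phase, the reaction energy is -37.0 kcal/mol in the chloro member's case and -32.7 kcal/mol in the ethyl member's; the difference comes to 4.3 kcal/mol, and the lower value belongs to the chloro member.

For the reaction energy in a conductor-like polarizable continuum model of toluene the calculation returns -35.6 kcal/mol for the chloro member and -31.2 kcal/mol for the ethyl member; the chloro member's reaction energy is the lower of the two, by 4.4 kcal/mol.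

The ethyl member's reaction energy less the chloro member's equals the energy of an exchange on paper, in which the ethyl member's reaction runs forwards and the chloro member's backwards.

Putting the conductor-like model of toluene in place of the gas phase shifts the chloro member's reaction energy by +1.4 kcal/mol and the ethyl member's by +1.5 kcal/mol: the difference goes from +4.3 kcal/mol to +4.4 kcal/mol, a change of 0.1 kcal/mol.

The count for this class covers 315 pairs built from 253 reactions: a pair's difference changes by a median of 0.2 kcal/mol, against 1.7 kcal/mol for a reaction energy alone, both as sizes; in eight pairs out of ten the change is 0.4 kcal/mol or less; ranking is possible in the gas phase for 240 pairs: in the conductor-like model of toluene the ranking comes out the same in 233, opposite in none, too close to call in 7; that count includes this pair.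

For a pair of the class that was not counted, estimate the difference in the conductor-like model of toluene by the one in the gas phase; eight times out of ten the two lie within 0.4 kcal/mol; in 233 of the 240 ranked pairs the lower member stays the same; for a single reaction energy the median shift is 1.7 kcal/mol, two times the difference's 0.2 kcal/mol or more; what is measured is the change of medium, not the error of the continuum model.

Carried over unchanged, this pair's difference would be off by 0.1 kcal/mol, within the 0.4 kcal/mol allowed; the ranking is the same both times: the chloro member lies lower in the gas phase and in the conductor-like model of toluene.

How often such an estimate holds was counted on some computed cases of the class; for further cases it may hold less often.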